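`O=C[C:8]1([C:2](=O)[N:4]=[N+:5]=[N-:1])CCC1`

The bonds C8-N4, C8-C2 and N4-N5 are the ones to make and break in `O=C[C:8]1([C:2](=O)[N:4]=[N+:5]=[N-:1])CCC1>>[N:1]#[N:5].O=C[C:8]1([N:4]=[C:2]=O)CCC1`. The step drawn here, read from left to right, is a Curtius rearrangement. The left side is one molecule, `[N-:1]=[N+:5]=[N:4][C:2](=O)[C:8]1(C=O)CCC1`, an acyl azide. Its carbonyl carbon C2 is bonded to C8 and to N4, and N4 opens the azide chain of three nitrogen atoms, N4, N5 and N1. As drawn, that chain carries a formal positive charge on N5 and a formal negative charge on N1. C8 is a member of a cyclobutane ring and bears a formyl group. The right side is two molecules. One is dinitrogen, `[N:1]#[N:5]`, built from the chain's atoms N5 and N1. The other is an isocyanate, `O=[C:2]=[N:4][C:8]1(C=O)CCC1`, which holds N4 and C2. Neither product carries a formal charge. The one new bond is C8-N4, which joins the ring carbon to the nitrogen. C8-C2 breaks, and N4-N5, drawn double in the azide, breaks as well. C2-N4 rises to a double bond, and C2 ends with double bonds to N4 and to its oxygen. N5-N1 is drawn double in the azide and triple in dinitrogen. Energies, geometries and harmonic frequencies alike come from B3LYP-D3(BJ)/def2-SVP, gas phase; both reaction energies are differences between the separate, relaxed molecules of the two sides, product side less reactant side; throughout this class one molecule becomes two; each species counts as an ideal gas at 1 atm, 298.15 K. The correction of this step is -11.5 kcal/mol: its reaction energy is -47.0 kcal/mol in electronic energy and -58.5 kcal/mol in free energy. By itself the entropy term is -9.9 kcal/mol: each of the two products has translation and rotation of its own, where the one reactant had a single share; the remaining -1.6 kcal/mol of the correction comes from zero-point energy and thermal enthalpy. Whatever the class, over 8,144 computed steps in which one molecule becomes two, the largest with 24 non-hydrogen atoms, the corrections have their median at -15.1 kcal/mol; -17.1 kcal/mol to -13.3 kcal/mol holds four in five; for a step whose class is not counted, that gives: electronic reaction energy less 15.1 kcal/mol, margin 2.0 kcal/mol. That margin comes from the steps counted, most of which lose a small molecule, and does not hold for every class: many steps that split a molecule take off about 18 kcal/mol. In this one class 224 steps are counted: median correction -12.7 kcal/mol, four fifths of them between -13.3 kcal/mol and -12.0 kcal/mol; this step's own correction lies over that range. Knowing the class sharpens the estimate: take 12.7 kcal/mol off the electronic reaction energy of a further step to reach the one in free energy, margin 0.7 kcal/mol, as far as that range reaches from the median; such a margin covers the correction alone and says nothing of how accurate either reaction energy is. Worked on this step, the rule by the count of molecules gives -62.1 kcal/mol; computed: -58.5 kcal/mol; 3.6 kcal/mol apart, outside the count's margin of 2.0 kcal/mol. The class's rule, worked likewise: -47.0 kcal/mol less 12.7 kcal/mol gives -59.7 kcal/mol, 1.2 kcal/mol from the computed -58.5 kcal/mol, outside the class's margin of 0.7 kcal/mol; of the two the class's rule lands nearer. B3LYP-D3(BJ)/def2-SVP puts this step's electronic reaction energy too high: on the same geometries ωB97M-V/def2-TZVP gives -56.5 kcal/mol.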